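Trust the drawing first, and only the drawing. The azide `Clc1ccc([N:8]=[N+:6]=[N-:3])cc1` has a para-chlorophenyl ring on N8, the nitrogen at the inner end of the chain N8, N6, N3. N6 bears the formal plus charge and the terminal N3 the formal minus charge. The alkene `CN(C)[CH:1]=[CH2:5]` has a dimethylamino group on C1 and two hydrogens on C5, a methylene end. Written as one step, the drawing is `Clc1ccc([N:8]=[N+:6]=[N-:3])cc1.CN(C)[CH:1]=[CH2:5]>>CN(C)[C@@H:1]1[N:3]=[N:6][N:8](c2ccc(Cl)cc2)[CH2:5]1`. The step drawn here, read from left to right, is a 1,3-dipolar cycloaddition of an azide to an alkene.

Now read the right-hand side atom by atom. Two bonds form, N8-C5 and N3-C1. The aryl ring stays on N8, which is now joined to the methylene end C5; the dimethylamino group stays on C1, which is now joined to the terminal nitrogen N3. The product holds a five-membered ring of three nitrogens and two carbons. C1-C5 drops to a single bond, and so does N8-N6. N3-N6 is drawn double on both sides. No bond to the chlorine or to the methyl groups changes in the drawing.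

That is all a drawing can vouch for. Everything beyond it rests on the calculation, whose terms come first. Unless something else is named, an energy here is an electronic energy at B3LYP-D3(BJ)/def2-SVP in the gas phase and a barrier is counted from the complex of the two partners. Bond orders are Wiberg bond orders in the IAO basis. The path runs in one stage.

Where does the transition state lie? The transition state is reached at 44% of the stretch of the path in which the bonds change. And by the bond changes themselves, is it early or late? Judged by how far the bond changes have come at the transition state, 37% on average (under 40% early, over 60% late), the transition state is early; the per cent of the stretch says where it lies on the way, which is another measure. A claim like that deserves a check against the atoms. How far apart do N8 and C5 stand at that point, how far N3 and C1, and at what energy? At 44% of the stretch of the path in which the bonds change, the electronic energy at B3LYP-D3(BJ)/def2-SVP in the gas phase is 24.4 kcal/mol above the complex of the two partners, with N8-C5 at 2.07 Å (bond order 0.38), N3-C1 at 2.21 Å (0.32).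

How high is the barrier, and what does a second level of theory make of it? The calculation gives a barrier of 24.4 kcal/mol in electronic energy above the complex of the two partners at B3LYP-D3(BJ)/def2-SVP in the gas phase. Next to it stands a barrier of 28.7 kcal/mol in electronic energy above the complex of the two partners at ωB97M-V/def2-TZVP//B3LYP-D3(BJ)/def2-SVP in the gas phase.

Keep watching the same two pairs of atoms. What do N8-C5 and N3-C1 show at a point beyond the transition state? At 75% of the stretch of the path in which the bonds change, the electronic energy at B3LYP-D3(BJ)/def2-SVP in the gas phase is 10.5 kcal/mol above the complex of the two partners, with N8-C5 at 1.70 Å (bond order 0.80), N3-C1 at 1.90 Å (0.67). At 75% of that stretch the path is not yet at its end: the energy there lies 26.4 kcal/mol above the minimum at the product end of the path. The step as drawn has a -15.9 kcal/mol reaction energy in electronic energy between the minima at the two ends of the path at B3LYP-D3(BJ)/def2-SVP in the gas phase.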